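The bonds to make and break are read by their atom labels from `CC/[CH:7]=[N+:9](/C)[CH2-:5].CO[C:1](C)=[CH2:2]>>CC[C@H:7]1[N:9](C)[CH2:5][C@:1](C)(OC)[CH2:2]1`. The step drawn here, read from left to right, is a 1,3-dipolar cycloaddition of an azomethine ylide to an alkene. Two bonds form: C7-C2 and C5-C1. C7-N9 drops to a single bond, and C2-C1 drops to a single bond. The ylide is `CC/[CH:7]=[N+:9](/C)[CH2-:5]`, a chain of three atoms: C7, N9 and C5. C5 is a methylene end with the formal negative charge, N9 has the formal positive charge and a methyl group, and C7 carries an ethyl group and one hydrogen. The alkene is `CO[C:1](C)=[CH2:2]`. Its C2 is a methylene end, and its C1 carries a methyl group and a methoxy group. The product `CC[C@@H:7]1[CH2:2][C@@:1](C)(OC)[CH2:5][N:9]1C` is a neutral ring of five atoms, N9, C5, C1, C2 and C7, with stereocentres at C7 and C1 as drawn. The transition state is the exo one, with the methyl group on C1 as the reference group. Barriers are told in electronic energy, at B3LYP-D3(BJ)/def2-SVP; nothing was optimised in a solvent model: the gas-phase geometries are kept, and the energy in such a model is computed on them as they are; the zero of every barrier is the separated molecules. The barrier of this step is 5.4 kcal/mol in the gas phase, 6.8 kcal/mol in a conductor-like polarizable continuum model of toluene: a change of +1.4 kcal/mol. In the class as counted, 112 steps, a median shift of +1.3 kcal/mol is found, and a span of +1.0 kcal/mol to +1.9 kcal/mol for eight of ten; this step is one of the counted; it lies within that span. As for a further step of this class, the class's rule gives that step's barrier in the conductor-like model of toluene as the one in the gas phase plus 1.3 kcal/mol, in most cases within 0.6 kcal/mol, the span's greatest distance from the median; the margin is on the shift alone, not on how true the continuum model is. Worked through for this step, 5.4 kcal/mol plus 1.3 kcal/mol equals 6.7 kcal/mol; the calculation in the conductor-like model of toluene gives 6.8 kcal/mol; the two lie 0.1 kcal/mol apart, inside the margin; without the 1.3 kcal/mol of the rule the gap is 1.4 kcal/mol.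

How often such an estimate holds was counted on some computed cases of the class; for further cases it may hold less often.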